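Which bonds have to be made and broken to get from the left side to the right side of `CO[C:1]1=[CH:4][CH:5]=[CH:7]C1.C[N:9]=[O:3]>>CO[C@@:1]12C[C@@H:7]([CH:5]=[CH:4]1)[O:3][N:9]2C`?

Two bonds have to be made, C1-N9 and C7-O3, and no bond breaks outright; the other changes lie in the double bonds.

The step drawn here, read from left to right, is a hetero-Diels-Alder reaction of a diene with a heterodienophile.

The diene is `CO[C:1]1=[CH:4][CH:5]=[CH:7]C1`, a five-membered carbon ring with double bonds at C1-C4 and C5-C7 and a single bond at C4-C5. A methylene carbon closes the ring between C1 and C7. C1, one end of the diene, carries a methoxy group, and C7, the other end, carries one hydrogen. The heterodienophile is `C[N:9]=[O:3]`, nitrosomethane, in which N9 bears a methyl group and a double bond to O3.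

C1-C4, C5-C7 and N9-O3 each drop to a single bond, and C4-C5 rises to a double bond. At the saddle point the reacting atoms form a ring of six atoms, and the arrangement is exo, with the methyl group as the reference group.

The product has a new six-membered ring through C1, N9, O3, C7, C5 and C4, bridged by the methylene carbon. C1 now bears nitrogen beside its methoxy group, and C7 bears oxygen beside its hydrogen.

Both barriers count from the separated molecules, at B3LYP-D3(BJ)/def2-SVP, with geometries and harmonic frequencies of that level, as ideal gases at 298.15 K and 1 atm each; in this class two molecules meet at the saddle point. A free energy of activation holds more than the electronic barrier: the changes in zero-point energy and thermal enthalpy, and the entropy change times minus the temperature. The electronic barrier of this step, 11.8 kcal/mol, becomes 26.9 kcal/mol in free energy: the correction amounts to +15.1 kcal/mol. Taken alone the entropy term amounts to +14.1 kcal/mol; joining two freely moving molecules into one unit at the saddle point trades translation and rotation for vibration. +15.1 kcal/mol is the median correction over 630 of the class's steps, and +14.2 kcal/mol to +15.9 kcal/mol holds four in five of them; the step told here lies inside that range. On a further step of the class add 15.1 kcal/mol to the electronic barrier and keep a margin of 0.9 kcal/mol: that held in at least four of five counted steps. 11.8 kcal/mol plus 15.1 kcal/mol makes 26.9 kcal/mol; computed: 26.9 kcal/mol; the gap, 0.0 kcal/mol, lies inside the margin. B3LYP-D3(BJ)/def2-SVP puts this step's electronic barrier too low: on the same geometries ωB97M-V/def2-TZVP gives 19.9 kcal/mol.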